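`C[CH:3]=[N+:5]=[N-:2].CN(c1ccccc1)[C:9]#[N:6]>>CN(c1ccccc1)[C:9]1=[N:6][N:2]=[N:5][C@H:3]1C`

`[CH2:3]=[N+:5]=[N-:2].CN(c1ccccc1)[C:9]#[N:6]>>CN(c1ccccc1)[C:9]1=[N:6][N:2]=[N:5][CH2:3]1`

Each of the two reactions drawn here, read from left to right, is a 1,3-dipolar cycloaddition of a diazo compound to a cyano group.

The cyano partner is the same in both reactions: C9 is triple-bonded to N6, and C9 is attached to an amine nitrogen that carries a methyl group and a phenyl ring. Each diazo compound is a three-atom chain, with carbon C3 joined to the central nitrogen N5, which is joined to the end nitrogen N2. N5 carries the formal plus charge and N2 the formal minus charge. Two bonds form: C3-C9 and N2-N6. No bond breaks outright as drawn. C3-N5 drops to a single bond, and C9-N6 goes from triple to double. The one group that changes sits on C3, an atom that gains a bond. In the methyl member, C3 carries a methyl group and a hydrogen, and the diazo compound is diazoethane. In the hydrogen member, C3 carries two hydrogens, and the diazo compound is diazomethane. Each product has a five-membered ring of C3, N5, N2, N6 and C9, drawn with double bonds between N2 and N5 and between C9 and N6. The amine nitrogen stays on C9.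

Both levels are asked on one set of geometries, optimised at B3LYP-D3(BJ)/def2-SVP; the two barriers have one kind of zero: the separated molecules; electronic energy and the gas phase hold for every barrier here; a gap is called only where it is larger than 1.0 kcal/mol.

For the methyl member the barrier at M06-2X/def2-TZVP is 21.9 kcal/mol, for the hydrogen member it is 24.9 kcal/mol: the methyl member has the lower one, by 3.0 kcal/mol.

The barriers at ωB97M-V/def2-TZVP are 19.4 kcal/mol for the methyl member and 22.7 kcal/mol for the hydrogen member; the methyl member's is the lower by 3.3 kcal/mol.

Going from M06-2X/def2-TZVP to ωB97M-V/def2-TZVP, the barrier of the methyl member moves by -2.5 kcal/mol, that of the hydrogen member by -2.2 kcal/mol; the gap between the two, counted as the hydrogen member's barrier less the methyl member's, changes from +3.0 kcal/mol to +3.3 kcal/mol, by 0.3 kcal/mol.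

Across 47 counted pairs of 39 reactions in this class, the sizes of the moves have these medians: 1.3 kcal/mol for a barrier, 0.4 kcal/mol for a gap; for eight of ten gaps the move is 1.2 kcal/mol or less; 37 of the pairs have a gap that is called at M06-2X/def2-TZVP: at ωB97M-V/def2-TZVP the order is kept in 35 of these, turned round in none and too close to call in 2; this pair is one of those counted.

For a further pair of this class, the gap at M06-2X/def2-TZVP carries over to ωB97M-V/def2-TZVP as it is, within 1.2 kcal/mol in eight cases of ten; a barrier by itself moves by 1.3 kcal/mol in the median, at least twice as far as a gap (0.4 kcal/mol); the 1.2 kcal/mol comes from the spread of the gaps' moves and holds nothing of the error of either level.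

This pair's gap moves by 0.3 kcal/mol, within the 1.2 kcal/mol that eight of ten keep; the methyl member has the lower barrier at M06-2X/def2-TZVP and at ωB97M-V/def2-TZVP alike: the order holds.

How often such an estimate holds was counted on some computed cases of the class; for further cases it may hold less often.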